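I start with what is drawn. One reactant is `CS[c:7]1o[cH:5][cH:8][cH:3]1`, a ring of five atoms with one oxygen in it. C7 carries the methylthio group and is bonded to the ring oxygen. C5 is bonded to the same oxygen and carries a hydrogen. C3 and C8 lie between them, each with a hydrogen. The other reactant is `c1csc([CH:6]=[O:2])c1`. Its aldehyde carbon C6 bears the thiophene ring and is doubly bonded to O2.

Now the product, `CS[C@@:7]12O[C@@H:5]([CH:8]=[CH:3]1)[O:2][C@@H:6]2c1cccs1`. I compare atom by atom. C7-C6 forms. C5-O2 forms. That makes two new bonds. C3-C8 rises to a double bond. C7-C3 drops to a single bond. C8-C5 drops to a single bond. C6-O2 drops to a single bond. The old ring oxygen stays on C7 and C5 and now bridges them. I count the reacting atoms at the saddle point: C7, C3, C8, C5, O2, C6, a ring of six atoms. The calculation has this saddle point as exo.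

The saddle point and the minima on both sides were optimised at B3LYP-D3(BJ)/def2-SVP. How high is the barrier there? What do the other levels give on those same structures? I fix the convention: what follows is electronic energy at B3LYP-D3(BJ)/def2-SVP in the gas phase wherever nothing else is named, with each barrier counted from the separated molecules.

At the geometry's own level I find a 25.0 kcal/mol barrier in electronic energy above the separated molecules at B3LYP-D3(BJ)/def2-SVP in the gas phase. Beside it stands a reaction energy in electronic energy between the separate, relaxed molecules of the two sides at B3LYP-D3(BJ)/def2-SVP in the gas phase that comes to 9.6 kcal/mol.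

Next I change the basis set only. The single points yield a 24.9 kcal/mol barrier in electronic energy above the separated molecules at B3LYP-D3(BJ)/6-31G(d)//B3LYP-D3(BJ)/def2-SVP in the gas phase. As for the shift, going from B3LYP-D3(BJ)/def2-SVP to B3LYP-D3(BJ)/6-31G(d)//B3LYP-D3(BJ)/def2-SVP, in electronic energy in the gas phase, moves the barrier, counted from the separated molecules, by 0.1 kcal/mol, which counts as about the same. For the two sides the calculation has a reaction energy in electronic energy between the separate, relaxed molecules of the two sides at B3LYP-D3(BJ)/6-31G(d)//B3LYP-D3(BJ)/def2-SVP in the gas phase that comes to 8.5 kcal/mol.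

Then the third level. Here comes a 27.0 kcal/mol barrier in electronic energy above the separated molecules at ωB97M-V/def2-TZVP//B3LYP-D3(BJ)/def2-SVP in the gas phase. With it comes a reaction energy in electronic energy between the separate, relaxed molecules of the two sides at ωB97M-V/def2-TZVP//B3LYP-D3(BJ)/def2-SVP in the gas phase that comes to 4.3 kcal/mol. Against the geometry's own level, going from B3LYP-D3(BJ)/def2-SVP to ωB97M-V/def2-TZVP//B3LYP-D3(BJ)/def2-SVP, in electronic energy in the gas phase, raises the barrier, counted from the separated molecules, by 1.9 kcal/mol.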